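`Fc1ccccc1[C:2]#[N+:8][O-:1].C1CC1[C:7]#[CH:3]>>Fc1ccccc1-[c:2]1[n:8][o:1][cH:3][c:7]1C1CC1`

`Fc1ccccc1[C:2]#[N+:8][O-:1].COC[C:7]#[CH:3]>>COC[c:7]1[c:2](-c2ccccc2F)[n:8][o:1][cH:3]1`

Read from left to right, both reactions drawn here are of one class: each is a 1,3-dipolar cycloaddition of a nitrile oxide to an alkyne.

Both the cyclopropyl member and the methoxymethyl member start from one nitrile oxide, `[O-:1][N+:8]#[C:2]c1ccccc1F`. In it C2 is triple-bonded to N8, which carries a formal positive charge, and N8 is singly bonded to O1, which carries a formal negative charge. C2 also bears a benzene ring with a fluorine on the ring carbon next to the point of attachment. The partner in each case is a terminal alkyne, with the triple bond C7-C3 and a hydrogen on C3. Two bonds form, C2-C7 and O1-C3, and they close a ring of five atoms: C2, N8, O1, C3 and C7. With the ring written in its Kekulé form, C2-N8 drops to a double bond and C7-C3 drops to a double bond; no bond breaks in the drawing. The one group that is changed stands directly on C7, an atom of the new bond C2-C7. In the cyclopropyl member (`[CH:3]#[C:7]C1CC1`) it is a three-membered carbon ring, attached through one of its carbons; in the methoxymethyl member (`[CH:3]#[C:7]COC`) it is a methylene carbon carrying a methoxy group. The products are the isoxazoles `Fc1ccccc1-[c:2]1[n:8][o:1][cH:3][c:7]1C1CC1` and `COC[c:7]1[cH:3][o:1][n:8][c:2]1-c1ccccc1F`, in which O1 is bonded to N8 and to C3, and the substituted carbons C2 and C7 are neighbours.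

All barriers here are electronic energies in the gas phase; one set of geometries, from B3LYP-D3(BJ)/def2-SVP, serves both levels; a gap is called only where it is larger than 1.0 kcal/mol; the zero of both barriers is the separated molecules. At B3LYP-D3(BJ)/def2-SVP the barrier is 11.3 kcal/mol for the cyclopropyl member and 8.3 kcal/mol for the methoxymethyl member; between the two lies a gap of 3.0 kcal/mol, the methoxymethyl member being the lower. At B3LYP-D3(BJ)/def2-TZVP, the cyclopropyl member has a barrier of 14.5 kcal/mol and the methoxymethyl member one of 12.6 kcal/mol: the methoxymethyl member has the lower barrier, by 1.9 kcal/mol. The change from B3LYP-D3(BJ)/def2-SVP to B3LYP-D3(BJ)/def2-TZVP moves the cyclopropyl member's barrier by +3.2 kcal/mol and the methoxymethyl member's by +4.3 kcal/mol; taken as the methoxymethyl member's barrier less the cyclopropyl member's, the gap is -3.0 kcal/mol at B3LYP-D3(BJ)/def2-SVP and -1.9 kcal/mol at B3LYP-D3(BJ)/def2-TZVP, a move of 1.1 kcal/mol. Over 182 counted pairs, made of 139 reactions of this class, a gap moves by 0.3 kcal/mol in the median where a barrier moves by 2.6 kcal/mol (sizes alone), and by 0.8 kcal/mol or less in eight pairs of ten; among the 99 pairs with a called gap at B3LYP-D3(BJ)/def2-SVP the order is the same at B3LYP-D3(BJ)/def2-TZVP for 88, the other way round for none and too close to call for 11; this pair is among those counted. When a further pair of the class is taken up, take the gap at B3LYP-D3(BJ)/def2-SVP as the estimate of the gap at B3LYP-D3(BJ)/def2-TZVP, usually to within 0.8 kcal/mol; a barrier by itself moves by 2.6 kcal/mol in the median, at least twice as far as a gap (0.3 kcal/mol); none of these numbers says how accurate either level is. For this pair the gap's move is 1.1 kcal/mol: beyond the 0.8 kcal/mol that covers eight cases of ten; the pair's order holds: the methoxymethyl member has the lower barrier at B3LYP-D3(BJ)/def2-SVP and at B3LYP-D3(BJ)/def2-TZVP.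

How often such an estimate holds was counted on some computed cases of the class; for further cases it may hold less often.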